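Before any energy, what do the drawings themselves show? The first molecule is `C/[N+:4]([CH2-:9])=[CH:8]/C`, a three-atom dipole: N4 bears a methyl group and stands between C8, which bears a methyl group, and C9, a bare methylene end. The second is `C/[CH:7]=[CH:6]\OC(F)(F)F`, with the double bond C6-C7, the trifluoromethoxy group on C6 and a methyl group on C7.

What has to happen to them? Two new bonds must form between the ends of the dipole and the ends of the double bond, and there are two ways to pair those ends. C8-C6 and C9-C7 form on path 3 and path 4. C8-C7 and C9-C6 form on path 1 and path 2. Path 3 is drawn as `C/[N+:4]([CH2-:9])=[CH:8]/C.C/[CH:7]=[CH:6]\OC(F)(F)F>>C[N:4]1[CH2:9][C@@H:7](C)[C@@H:6](OC(F)(F)F)[C@@H:8]1C`. In the same step C8-N4 drops to a single bond, and C6-C7 drops to a single bond. Each pairing closes a ring of five atoms holding N4, C8, C9, C6 and C7.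

What then separates the two paths of a pairing? The bonds are the same, and only the stereochemistry differs: with methyl as the reference group, path 3 and path 1 are endo, path 4 and path 2 exo. The products are `C[C@@H]1CN(C)[C@@H](C)[C@@H]1OC(F)(F)F` from path 3, `C[C@@H]1CN(C)[C@H](C)[C@@H]1OC(F)(F)F` from path 4, `C[C@H]1[C@@H](OC(F)(F)F)CN(C)[C@H]1C` from path 2 and `C[C@H]1[C@@H](OC(F)(F)F)CN(C)[C@@H]1C` from path 1.

What might one guess from the structures alone? The forecaster reasoned that paths 1 and 2 would force the two methyl-bearing carbons C8 and C7 to bond directly. It reasoned that paths 3 and 4 would keep the two methyl groups apart by a ring carbon. The forecaster argued that the oxygen on C6 would leave C7 as the site for attack by the unsubstituted end C9. The forecaster expected that paths 3 and 4 would lie below paths 1 and 2 by a clear margin. The forecaster judged that exo would lie below endo in each pair by a smaller gap than that between the pairings.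

Here the level is ωB97M-V/def2-TZVP//B3LYP-D3(BJ)/def2-SVP in the gas phase, energies are told in electronic energy and a barrier is measured from the separated molecules, save where something else is named. The blind forecast that the barriers would rise in the order path 4, path 3, path 2 and path 1 stays open: the calculation does not settle it: in rising order of the barrier in electronic energy above the separated molecules at ωB97M-V/def2-TZVP//B3LYP-D3(BJ)/def2-SVP in the gas phase: path 4, 2.3 kcal/mol, and path 3, 2.4 kcal/mol, and path 2, 2.6 kcal/mol, and path 1, 3.1 kcal/mol, about the same.

How far apart do path 3 and path 4 stand? The barrier in electronic energy above the separated molecules at ωB97M-V/def2-TZVP//B3LYP-D3(BJ)/def2-SVP in the gas phase of path 4 and that of path 3 lie 0.1 kcal/mol apart, which counts as about the same. Path 4 and path 3 lie too close to name a winner. And path 2 and path 1, each set beside path 4? The barrier in electronic energy above the separated molecules at ωB97M-V/def2-TZVP//B3LYP-D3(BJ)/def2-SVP in the gas phase of path 4 and that of path 2 lie 0.3 kcal/mol apart, which counts as about the same. The barrier in electronic energy above the separated molecules at ωB97M-V/def2-TZVP//B3LYP-D3(BJ)/def2-SVP in the gas phase of path 4 and that of path 1 lie 0.8 kcal/mol apart, which counts as about the same. The series as a whole spans a range of 0.8 kcal/mol between the lowest and the highest value of the barrier in electronic energy above the separated molecules at ωB97M-V/def2-TZVP//B3LYP-D3(BJ)/def2-SVP in the gas phase in the series.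

A sceptic also asks for the same four barriers from the method that supplied the geometries. One finds a barrier on path 4 of -1.7 kcal/mol in electronic energy above the separated molecules at B3LYP-D3(BJ)/def2-SVP in the gas phase and a barrier on path 3 of -1.2 kcal/mol in electronic energy above the separated molecules at B3LYP-D3(BJ)/def2-SVP in the gas phase. Beside them stand a barrier on path 2 of -0.8 kcal/mol in electronic energy above the separated molecules at B3LYP-D3(BJ)/def2-SVP in the gas phase and a barrier on path 1 of -0.5 kcal/mol in electronic energy above the separated molecules at B3LYP-D3(BJ)/def2-SVP in the gas phase.

Energies leave open what the bonds are doing at these saddle points. By bond order is meant the Wiberg bond order in the IAO basis, by charge the IAO charge, at B3LYP-D3(BJ)/def2-SVP. The transition state is early in all four paths.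

How far has each new bond come on path 3? C8-C6 stands at 25% of its change in bond order at the transition state of path 3, and C9-C7 stands at 26% of its change in bond order. C9-C7 and C8-C6 are about equally far along at the transition state of path 3. What about path 4? C8-C6 stands at 24% of its change in bond order at the transition state of path 4, and C9-C7 stands at 27% of its change in bond order. At the transition state of path 4, C9-C7 and C8-C6 are about equally far along.

And the other pairing, on path 2 and on path 1? C8-C7 stands at 26% of its change in bond order at the transition state of path 2, and C9-C6 stands at 24% of its change in bond order. At the transition state of path 2, C8-C7 and C9-C6 are about equally far along. C8-C7 stands at 26% of its change in bond order at the transition state of path 1, and C9-C6 stands at 26% of its change in bond order. At the transition state of path 1, C8-C7 and C9-C6 are about equally far along.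

Where does the charge sit? Take one path from each pairing. The dipole carbons show C8 with a charge of -0.11 e at the transition state of path 3 and C9 with a charge of -0.31 e. The alkene carbons show C6 with a charge of -0.03 e and C7 with a charge of -0.17 e. On the other pairing the dipole carbons show C8 with a charge of -0.12 e at the transition state of path 1 and C9 with a charge of -0.29 e. Its alkene carbons show C7 with a charge of -0.17 e and C6 with a charge of -0.03 e.

One question remains: what separates the four products from the starting molecules? In rising order of the reaction energy in electronic energy between the separate, relaxed molecules of the two sides at ωB97M-V/def2-TZVP//B3LYP-D3(BJ)/def2-SVP in the gas phase: path 1, -72.8 kcal/mol, and path 3, -72.8 kcal/mol, about the same; path 4, -71.4 kcal/mol, and path 2, -70.8 kcal/mol, about the same.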